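Start with `CC(C)O[C@@H:1]([CH:4]=[CH2:3])[O:5][C:9](C(F)(F)F)=[NH:2]`. C1 carries the isopropoxy group, O5 and a vinyl unit made of C4 and C3, with C3 as the methylene end. O5 links C1 to C9, and C9 carries the trifluoromethyl group and a double bond to N2. The step as drawn is `CC(C)O[C@@H:1]([CH:4]=[CH2:3])[O:5][C:9](C(F)(F)F)=[NH:2]>>CC(C)O/[CH:1]=[CH:4]\[CH2:3][NH:2][C:9](C(F)(F)F)=[O:5]`.

As drawn, from left to right, this step is a [3,3]-sigmatropic rearrangement of an allylic imidate to an amide (the Overman type).

Reading the two sides against each other, N2-C3 forms and O5-C1 breaks. C9-O5 rises to a double bond and C1-C4 rises to a double bond, while N2-C9 drops to a single bond and C4-C3 drops to a single bond. The product `CC(C)O/[CH:1]=[CH:4]\[CH2:3][NH:2][C:9](=[O:5])C(F)(F)F` keeps the isopropoxy oxygen on C1, now on the new double bond, and has an amide at C9. Count round the atoms involved: O5, C9, N2, C3, C4, C1. That makes a ring of six reacting atoms, and the calculation has them in a chair at the transition state.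

From the structures one would expect the isopropoxy oxygen to stabilise positive charge building at C1 as O5-C1 breaks. The forecaster reasoned that the trifluoromethyl group would make the imidate oxygen a better leaving group. It concluded that cleavage of O5-C1 should run ahead of bond formation at N2-C3. The forecaster judged that the transition state should be central overall. It reasoned that the help at C1 should put the barrier below that of an allylic imidate lacking the isopropoxy group. The forecaster expected one stage through a single transition state, with no intermediate.

Now to the calculation. Unless the sentence names something else, read every energy as electronic energy at B3LYP-D3(BJ)/def2-SVP in the gas phase and every barrier as measured from the minimum at the reactant end of the path. Bond orders are Wiberg bond orders in the IAO basis.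

How many stages does the path have? The blind forecast that the path would run in one stage holds: the path runs in one stage.

Where along it does the transition state sit? The transition state lies at 44% of the stretch of the path in which the bonds change. Watch N2-C3 and O5-C1 there: once 44% of the stretch of the path in which the bonds change lies behind, the electronic energy at B3LYP-D3(BJ)/def2-SVP in the gas phase has come to 20.8 kcal/mol above the minimum at the reactant end of the path; N2-C3 measures 2.37 Å (bond order 0.22), O5-C1 measures 2.14 Å (0.23).

How far have these two bonds come at that point? The blind forecast that the transition state would be central holds: early or late is judged here by the bond orders: on average the two forming and breaking bonds have come 47% of their way at the transition state (early under 40%, late over 60%), which makes it central; the place on the way, in per cent of the stretch, is a second measure.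

Do they change in step, or one after the other? The blind forecast that O5-C1 would change before N2-C3 along the path holds: along the path N2-C3 lags behind O5-C1. In the calculation, O5-C1 is half changed at 26% of the stretch of the path in which the bonds change, and N2-C3 is half changed at 66% of that stretch.

How high is the barrier? The calculation offers a barrier of 26.6 kcal/mol above the minimum at the reactant end of the path, in electronic energy at ωB97M-V/def2-TZVP//B3LYP-D3(BJ)/def2-SVP in the gas phase. Along the path itself the figure is a barrier of 20.8 kcal/mol above the minimum at the reactant end of the path, in electronic energy at B3LYP-D3(BJ)/def2-SVP in the gas phase. The blind forecast of 22.0 kcal/mol for the barrier in electronic energy above the minimum at the reactant end of the path at B3LYP-D3(BJ)/def2-SVP in the gas phase was 1.2 kcal/mol too high, which counts as a hit.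

Then look again at N2-C3 and O5-C1: once 99% of the stretch of the path in which the bonds change lies behind, the electronic energy at B3LYP-D3(BJ)/def2-SVP in the gas phase has come to 3.2 kcal/mol below the minimum at the reactant end of the path; N2-C3 measures 1.54 Å (bond order 0.90), O5-C1 measures 2.60 Å (0.02). The path goes on beyond the point at 99% of that stretch: the energy there is still 19.5 kcal/mol above the minimum at the product end of the path. The whole step has a reaction energy of -22.7 kcal/mol between the minima at the two ends of the path, in electronic energy at B3LYP-D3(BJ)/def2-SVP in the gas phase.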